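How high is the barrier for `c1cc(CC(c2ccccc2)(c2ccccc2)[OH:6])ccc1.c1c(cc[n+:5]([C:1](=O)C(C)C)c1)N1CCCC1.[O-:9]C(C)=O>>c1c(cccc1)CC(c1ccccc1)([O:6][C:1](=O)C(C)C)c1ccccc1.[OH:9]C(=O)C.c1cc(N2CCCC2)cc[n:5]1`, and where does the proton stand at the saddle point?

Let us take it patiently. The forecaster judged the isobutyryl pyrrolidinopyridinium a very strong electrophile, though it reasoned that the pyrrolidino group would stabilise it somewhat. The forecaster had the structures, the changing bonds, the method and what was asked, but no number. The forecaster pictured O6 attacking C1 while O9 of the acetate pulls off H6. It reasoned that a base as strong as acetate should make the addition easy. The forecaster argued that two phenyl groups and a benzyl group on the alcohol carbon and an isopropyl group on the acyl carbon should hinder the forming O6-C1 bond. The forecaster concluded that these two effects would set the barrier.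

For the proton, the forecaster reasoned that an alcohol on its own should be less acidic than acetic acid. It thought that O6 would become oxonium-like and much more acidic on bonding to the cationic carbonyl carbon. It expected the proton to be largely transferred to acetate at the saddle point. It expected H6-O9 to be close to a normal hydroxyl bond, with O6-H6 clearly stretched.

Now read the drawn structures for yourself. In the isobutyryl pyrrolidinopyridinium, C1 is the carbonyl carbon, bonded to the isopropyl group and to the ring nitrogen N5, which bears the positive charge. In the substrate, O6 carries H6 and sits on a carbon with two phenyl groups and a benzyl group. In the acetate, O9 bears the negative charge. O6-C1 forms and H6-O9 forms, while C1-N5 breaks and O6-H6 breaks. The products are the ester, acetic acid and the neutral pyrrolidinopyridine.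

In kind, the step is an acyl transfer from an acyl pyridinium ion to an alcohol, with a carboxylate taking the proton.

The source of both energies and geometries is OrbMol v2, a neural network potential. The potential stands in for ωB97M-V with def2-TZVPD. A small network taught on like steps at the potential's target DFT level corrected each electronic energy. Barriers are counted from the minimum on the reactant side, as gas-phase electronic energy; at the start of the path the molecules lie together as a single complex.

So, to your first question. The computation gives a barrier of 19.9 kcal/mol, and the blind guess of 13.0 kcal/mol for the barrier ended up 6.9 kcal/mol too low. Next comes an energy change of -14.4 kcal/mol between the minima at either end, where the products lie together as one complex. Just one starting conformer and arrangement of the partners was followed.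

Now for the bonds, one at a time. The bond orders are Wiberg values, from GFN2-xTB. Take the new bond to the acyl carbon. The transition state has O6-C1 measuring 1.94 Å in the transition state and a bond order of 0.39 for O6-C1. The product has an O6-C1 length of 1.34 Å at the product end of the path.

Turn to the bond between the acyl carbon and the ring nitrogen. The reactant has C1-N5 at 1.45 Å at the reactant end. The transition state has C1-N5 of length 1.56 Å at the saddle point and a bond order of 0.78 for C1-N5.

That brings us to your second question, the proton, and we look at each of its two partners. On the acetate side, the product has H6-O9 of length 0.98 Å in the path's last minimum. The optimised transition state shows a bond order of 0.60 for H6-O9 at the transition state and H6-O9 measuring 1.09 Å at the saddle. The guess of 1.12 Å for H6-O9 turned out 0.03 Å too long.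

On the alcohol side, the reactant has O6-H6 measuring 0.99 Å at the path's reactant end. The transition state carries a bond order of 0.23 for O6-H6. Beside it stands O6-H6 measuring 1.40 Å at the saddle point: the guess of 1.33 Å for O6-H6 was 0.07 Å too short. Zero-point energy is not part of the electronic energies, while a hydrogen moves in this step. At the end of this path the pyridine has left the carbon; a shallow tetrahedral adduct on the way is not ruled out at the reference level.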